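In `C[C@H:7]1[C:3](c2cccc([N+](=O)[O-])c2)=[CH:6][CH2:5][S:4]1(=O)=O>>C/[CH:7]=[C:3](/c1cccc([N+](=O)[O-])c1)[CH:6]=[CH2:5].O=[S:4]=O`, a methyl group and one hydrogen sit on C7, a stereogenic carbon bonded to S4 and to C3. C3 carries a phenyl ring with a nitro group in the meta position, and a double bond joins it to C6, which bears one hydrogen. C5 is a methylene carbon lying between C6 and S4, and S4 holds two oxo oxygens. The reactant is a five-membered cyclic sulfone, with one sulfur and four carbons in its ring. In the reaction, C7-S4 and C5-S4 break, which opens the ring and releases S4 with its two oxygens as sulfur dioxide, a separate molecule. In the same step, C3-C6 drops to a single bond, while C7-C3 and C6-C5 each rise to a double bond. What is new in the organic product is an open-chain conjugated diene. C5 is now a terminal methylene carbon, and C7 now bears one hydrogen and the methyl group, which is drawn on the opposite side of the new C7-C3 double bond from the aryl group on C3.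

Of this reaction's class 36 reactions are computed by us and summarised on a card (the numbers of one class's reactions, counted together); each is, as drawn, a cheletropic loss of sulfur dioxide from a 3-sulfolene to a diene; these reactions all start from a 2-methyl-3-sulfolene with a group at position 3, or a 2-phenyl-3-sulfolene with a group at position 3 or 4; where a reaction has more than one path, the card counts the one that forms the new stereogenic double bond in the (E) form. A barrier counts from the minimum at the reactant end of the path; all energies are electronic, at ωB97M-V/def2-TZVP//B3LYP-D3(BJ)/def2-SVP in the gas phase. The card's barriers have a median of 36.9 kcal/mol; eight of ten lie between 29.6 kcal/mol and 38.4 kcal/mol. Estimating each member by the median of all the others gives a mean absolute error of 2.7 kcal/mol, and 53% of the members come out within two kcal/mol. Estimated from the other members alone, this reaction's barrier is 36.9 kcal/mol. Calculated, this reaction's barrier is 36.9 kcal/mol. This reaction's barrier falls inside the span of eight of ten of the card's barriers. The estimate came out exactly right, to the tenth; the card's mean error is 2.7 kcal/mol. For the two breaking bonds the card keeps two counts: one of the shorter and one of the longer in each reaction; at the saddle point, eight of ten of the card's reactions show the shorter breaking bond (C7-S4 here) at 2.13 Å to 2.29 Å; estimate 2.22 Å, calculation 2.22 Å; eight of ten of the card's reactions show the longer breaking bond (C5-S4 here) at 2.41 Å to 2.49 Å; estimate 2.46 Å, calculation 2.43 Å.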